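The alkyne `[CH:6]#[C:4]Cc1cccc([N+](=O)[O-])c1` has two reacting carbons: C6 is the terminal carbon and bears one hydrogen, while C4 bears a methylene group, which links it to a benzene ring with a nitro group in the meta position. The partner `Cl[B:8](Cl)[Cl:2]` is boron trichloride: B8 bears three chlorine atoms, and Cl2 labels the one that reacts. The reaction as drawn is `O=[N+]([O-])c1cccc(C[C:4]#[CH:6])c1.Cl[B:8](Cl)[Cl:2]>>O=[N+]([O-])c1cccc(C/[C:4](=[CH:6]/[Cl:2])[B:8](Cl)Cl)c1`. The step drawn here, read from left to right, is a haloboration of an alkyne, boron and the halogen adding to one side over four centres. The four reacting atoms are C4, C6, B8 and Cl2, and the two new bonds run between the alkyne carbons and the two ends of the B8-Cl2 bond. C4-B8 forms at the internal alkyne carbon, the one that carries the methylene group. C6-Cl2 forms at the terminal alkyne carbon. B8-Cl2 breaks, the one bond lost in the step. C4-C6 is drawn as a triple bond in the alkyne and as a double bond in the product. In the product `O=[N+]([O-])c1cccc(C/[C:4](=[CH:6]/[Cl:2])[B:8](Cl)Cl)c1`, C4 bears the methylene group and a dichloroboryl group, C6 bears its hydrogen and Cl2, and B8 and Cl2 lie on the same side of the C4-C6 double bond. Gas phase, electronic energies, barriers from the separated molecules; the geometries come from B3LYP-D3(BJ)/def2-SVP. Between B3LYP/def2-SVP and B3LYP-D3(BJ)/def2-SVP this step's barrier moves by -10.6 kcal/mol: from 23.4 kcal/mol to 12.8 kcal/mol. The class's own record, 87 steps computed alike: a median move of -8.4 kcal/mol, eight of ten from -11.2 kcal/mol to -6.3 kcal/mol: this step lies inside that span. Take the barrier at B3LYP/def2-SVP of a next step computed alike and add the median of its class; the barrier at B3LYP-D3(BJ)/def2-SVP should lie within 2.8 kcal/mol of that: the sum lay that near in eight of ten or more of the steps counted. Before anything is added, this step's two barriers stand 10.6 kcal/mol apart; the sum with the median, 15.0 kcal/mol, is 2.2 kcal/mol off, within the allowance. This step is one of the 87 steps counted.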